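`C#C/[C:7](C)=[CH:9]\[NH:5]C(=C)N`

Student: If I quote a barrier for this ring closure, how much does the number depend on the level at which it is given?

Tutor: Begin with the bonds. N5-C7 forms, and that is the one new bond of the step; no bond is drawn as breaking. In the reactant `C#C/[C:7](C)=[CH:9]\[NH:5]C(=C)N` the nitrogen N5 carries a hydrogen, is bonded to C9, and bears the aminovinyl group. C9 is joined by a double bond to C7, and C7 holds a methyl group and the ethynyl group. In the product `C#C[C@:7]1(C)[CH-:9][N@@H+:5]1C(=C)N` N5 is bonded to C7 as well as to C9, so a three-membered ring of one nitrogen and two carbons is drawn. C7-C9 drops to a single bond. The drawing also places a positive formal charge on N5 and a negative one on C9, where the starting molecule has no formal charges at all. At the saddle point the reacting atoms N5, C7 and C9 form a ring of three atoms.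

The geometries of the saddle point and of the minima on both sides of it were optimised at B3LYP-D3(BJ)/def2-SVP in the gas phase. The two other levels are single points on those same structures. What is open, then? How high is the climb from the open chain to the saddle point? And what does a change of level do to it?

A word on conventions before any energy: barriers are counted from the minimum at the reactant end of the path; unless something else is named they are given in electronic energy, in the gas phase, at B3LYP-D3(BJ)/def2-SVP.

Take the shifts in the order of the levels' names, starting with the level that keeps the basis set. The calculation finds that going from B3LYP-D3(BJ)/def2-SVP to B3LYP/def2-SVP//B3LYP-D3(BJ)/def2-SVP, in electronic energy in the gas phase, moves the barrier, counted from the minimum at the reactant end of the path, by 0.2 kcal/mol, which counts as about the same. Next comes the level with the other functional and the other basis set, where going from B3LYP-D3(BJ)/def2-SVP to M06-2X/def2-TZVP//B3LYP-D3(BJ)/def2-SVP, in electronic energy in the gas phase, lowers the barrier, counted from the minimum at the reactant end of the path, by 1.3 kcal/mol.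

Now the barriers themselves, in that order of levels: on the geometries optimised at B3LYP-D3(BJ)/def2-SVP, the saddle point's and those of the minima on both sides, the barrier in electronic energy above the minimum at the reactant end of the path in the gas phase comes to 83.8 kcal/mol at B3LYP-D3(BJ)/def2-SVP, 84.0 kcal/mol at B3LYP/def2-SVP and 82.5 kcal/mol at M06-2X/def2-TZVP.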